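The question is which bonds change in the step `O=[c:7]1[o:4][n:8][c:9]([CH2:6]c2ccc(-c3ccco3)cc2)[o:1]1>>O=[C:7]=[O:4].c1coc(-c2ccc([CH2:6][N:8]=[C:9]=[O:1])cc2)c1`, and what two kinds of calculation give for its barrier and for a next step of its class. As drawn, the methylene carbon C6 sits on C9 of the reactant `O=[c:7]1[o:4][n:8][c:9]([CH2:6]c2ccc(-c3ccco3)cc2)[o:1]1`, and C6 carries a benzene ring whose opposite position bears a furan ring, attached through the furan carbon next to its oxygen. As drawn, from left to right, this step is a loss of carbon dioxide from a dioxazolone to an isocyanate (the Lossen type). The reactant holds a five-membered ring of C7, O4, N8, C9 and O1. C7 carries a carbonyl oxygen outside the ring and is bonded to both ring oxygens, O4 and O1. N8 has a double bond to C9 and a single bond to O4, and it bears no further group. C9 is bonded to N8, O1 and C6. Three bonds break and one forms. C6-C9 breaks, which takes the methylene carbon off the ring carbon. C6-N8 forms, and C6 now stands on the nitrogen. N8-O4 breaks and C7-O1 breaks, which opens the ring at two places and cuts C7, with O4 and its carbonyl oxygen, away from the rest. C9-O1 rises to a double bond, and O4-C7 rises to a double bond. The products are `O=[C:7]=[O:4]`, in which C7 bears two double bonds to oxygen, and `[O:1]=[C:9]=[N:8][CH2:6]c1ccc(-c2ccco2)cc1`, in which N8 bears C6 and C9 bears double bonds to N8 and O1. The benzene and furan rings stay as drawn in the reactant. The geometries come from B3LYP-D3(BJ)/def2-SVP; the barriers, electronic energies in the gas phase, count from the reactant at its lowest located minimum. This step's barrier is 37.4 kcal/mol at B3LYP/def2-SVP and 37.0 kcal/mol at B3LYP-D3(BJ)/def2-SVP: it moves by -0.4 kcal/mol. Of its class 132 steps are computed alike: for them that move has a median of -0.3 kcal/mol, and eight of ten lie between -0.5 kcal/mol and -0.1 kcal/mol: this step lies inside that span. What to allow for on a next step of this class computed alike: 0.2 kcal/mol around the barrier at B3LYP/def2-SVP with the class's median added, as in eight of ten or more of these steps. Tried on this step: 37.1 kcal/mol expected, 37.0 kcal/mol found at B3LYP-D3(BJ)/def2-SVP: off by 0.1 kcal/mol, inside the allowance.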